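Let us start with what the forecaster has in front of it: the structures, the bonds that change, the level, the medium and the question. It has none of the calculation's numbers. We put the same things on the board, and the reaction as drawn is `C=[CH:1][CH:8]=O.C[CH2:9]C>>C[CH:9](C)[CH:8]=O.C=[CH2:1]`. Partner A is `C[CH2:9]C`, which bears H9 and C9, and partner B is `C=[CH:1][CH:8]=O`, which bears C1 and C8.

Let us read the drawing together. C8 is the formyl carbon and C1 is the vinyl carbon joined to it. C9 is the middle carbon of the alkane, with its two methyl groups, and it bears H9. Four bonds change: C9-H9 and C8-C1 break, while C9-C8 and H9-C1 form. The reacting atoms C9, H9, C1 and C8 therefore make a ring of four atoms.

Now the forecaster's line of thought. The forecaster reasoned that this would be one concerted exchange across those four atoms, with no radicals or ions set free. The forecaster argued that orbital symmetry should disfavour such a step strongly. It reasoned that the hydrogen would have to bridge two carbons while the dying C8-C1 bond stayed partly intact, and that the barrier should lie near or above the price of breaking one of the bonds outright. The groups were expected to help only a little against that intrinsic cost. The forecaster judged the step to be close to thermoneutral, since a carbon-carbon and a carbon-hydrogen bond would be traded for another such pair. It concluded that the transition state should sit midway. The forecaster expected C8-C1 to be strongly stretched there, and it pictured H9 shared nearly equally between C9 and C1.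

With that on the board, we turn to the calculation, and the energies come first: what follows is electronic energy at ωB97M-V/def2-TZVP on geometries from B3LYP-D3(BJ)/def2-SVP in the gas phase wherever nothing else is named, with each barrier counted from the complex of the two partners. On the geometries optimised at B3LYP-D3(BJ)/def2-SVP, the saddle point's and those of the minima on both sides, the barrier in electronic energy above the complex of the two partners in the gas phase comes to 83.6 kcal/mol at B3LYP-D3(BJ)/def2-SVP, 82.1 kcal/mol at M06-2X/def2-TZVP and 84.1 kcal/mol at ωB97M-V/def2-TZVP. The blind forecast of 88.0 kcal/mol for the barrier in electronic energy above the complex of the two partners at ωB97M-V/def2-TZVP//B3LYP-D3(BJ)/def2-SVP in the gas phase came out 3.9 kcal/mol too high. For the overall exchange, the calculation has a reaction energy in electronic energy between the minima at the two ends of the path at ωB97M-V/def2-TZVP//B3LYP-D3(BJ)/def2-SVP in the gas phase that comes to 0.9 kcal/mol.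

What does the path look like? The path has a single stage, with a single imaginary frequency of 1479i cm-1. Let us see which atoms carry that motion. C9-H9 makes up 50% of the stretching of the four forming and breaking bonds in the imaginary mode, and H9-C1 makes up 47% of the stretching of the four forming and breaking bonds in the imaginary mode. On the carbon frame, C8-C1 makes up 1% of the stretching of the four forming and breaking bonds in the imaginary mode, and C9-C8 makes up 1% of the stretching of the four forming and breaking bonds in the imaginary mode.

Next we take the lengths, beginning with the carbon that gives up its hydrogen. The optimised structures have C9-H9 at 1.11 Å at the reactant end of the path and C9-H9 at 1.52 Å at the transition state. The forecast of 1.45 Å for C9-H9 came out 0.07 Å too short, which counts as a hit. The hydrogen's new partner comes with H9-C1 at 1.37 Å and H9-C1 at 1.09 Å at the product end of the path.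

We move over to the old carbon-carbon bond, which stands at C8-C1 at 1.48 Å at the reactant end of the path and C8-C1 at 1.80 Å at the transition state. The forecast of 2.10 Å for C8-C1 came out 0.30 Å too long. Its replacement has C9-C8 at 1.92 Å and C9-C8 at 1.51 Å at the product end of the path.

Lengths alone leave the electrons out, so we add them to the board. Charges are IAO charges and bond orders are Wiberg bond orders in the IAO basis, at B3LYP-D3(BJ)/def2-SVP. Around the hydrogen we find C9-H9 with a bond order of 0.20 at the transition state and H9-C1 with a bond order of 0.32. Between the carbons we find C8-C1 with a bond order of 0.54 and C9-C8 with a bond order of 0.50.

And the charge? The gap from the HOMO of partner A to the LUMO of partner B at B3LYP-D3(BJ)/def2-SVP, 6.8 eV, is smaller than the gap from the HOMO of partner B to the LUMO of partner A at B3LYP-D3(BJ)/def2-SVP, 8.7 eV. Partner A has given up 0.26 e of charge at the transition state, and partner B has taken up 0.26 e of charge at the transition state. On the migrating atom, we write 0.10 e on H9 at the reactant end of the path and 0.28 e on H9 at the transition state.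

That leaves the question of how far each bond has come. C9-H9 has made 79% of its change in bond order, and H9-C1 has made 33% of its change in bond order. At the transition state, H9-C1 is less advanced than C9-H9. C9-C8 has made 51% of its change in bond order at the transition state, and C8-C1 has made 49% of its change in bond order. C9-C8 and C8-C1 are about equally far along at the transition state. On average the four forming and breaking bonds stand at 53% of their change in bond order at the transition state. The blind forecast that the transition state would be central holds: this is a central transition state.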